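Groups on the reacting atoms come first when reading `[H]/N=[C:9](/C)[CH:8]=C.CC[OH:7]>>[H]/N=[C:9](/C)[O:7]CC.C=[CH2:8]`. The bonds that change in this step: a carbon-hydrogen bond forms, a carbon-oxygen bond forms, a carbon-carbon bond breaks and a hydrogen-oxygen bond breaks; the members of its class, steps that start from two molecules, drawn from a public data set and recomputed here, share this pattern. The sorting looks at the changing bonds and at which of them share an atom, at nothing beyond in the molecules; the members hold up to 10 non-hydrogen atoms. One molecule, `[H]/N=[C:9](/C)[CH:8]=C`, is a small imine with a vinyl group on its imine carbon. C9 is that carbon: it bears a methyl group, a double bond to a nitrogen that carries one hydrogen, and a single bond to C8. C8 is the inner carbon of the vinyl group, with one hydrogen of its own and a double bond to a terminal methylene. The other molecule, `CC[OH:7]`, is ethanol: O7 is its hydroxyl oxygen, bonded to the ethyl group and to H7, the hydroxyl hydrogen. In this one step, O7-H7 breaks and C9-C8 breaks, while H7-C8 forms and O7-C9 forms. At the saddle point the reacting atoms form a ring of four atoms: C9, C8, H7 and O7. What is new in the products is this: C9 in `[H]/N=[C:9](/C)[O:7]CC` bears the ethoxy oxygen O7 in place of the vinyl group, and C8, now carrying the former H7, is a carbon of ethene, `C=C`. Counted from the separated molecules: electronic energies, gas phase, geometries from B3LYP-D3(BJ)/def2-SVP throughout. This step's barrier reads 77.0 kcal/mol at B3LYP/def2-SVP and 71.5 kcal/mol at B3LYP-D3(BJ)/def2-SVP, a move by -5.5 kcal/mol. In its class, 69 steps computed alike, the same change comes to -4.2 kcal/mol in the median and to between -5.2 kcal/mol and -3.4 kcal/mol in eight of ten: this step lies under the lower end of that span. The barrier at B3LYP-D3(BJ)/def2-SVP of a next step computed alike is estimated by its barrier at B3LYP/def2-SVP with the class's median added, give or take 1.0 kcal/mol: eight of ten or more of the counted steps lay inside. Left as it stands, this step's 77.0 kcal/mol at B3LYP/def2-SVP lies 5.5 kcal/mol from its barrier at B3LYP-D3(BJ)/def2-SVP; once the median is added the distance is 1.3 kcal/mol (the sum: 72.8 kcal/mol): outside the allowance. This step belongs to the 69 steps counted.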